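On the board we have `c1ccc([C@]2([C@@H](Br)c3ccccc3)OC(=O)[C:5](=[CH2:3])C2)cc1.F[C:9](F)F>>c1c(cccc1)[C@@H]([C@@]1(c2ccccc2)OC([C:5]([CH2:3][C:9](F)(F)F)C1)=O)Br`. C3 is a terminal methylene carbon, double-bonded to C5. C5 also carries the ring carbonyl carbon and a ring methylene. The bromine and the two phenyl groups sit beyond that ring methylene. C9 bears three fluorine atoms and is the radical carbon. One bond forms, C3-C9, and C3-C5 drops to a single bond.

As drawn, the step is an addition of a carbon radical to the methylene carbon of an alkene that bears a carbonyl group.

Before any number, let us hear the forecaster out. The forecaster reasoned that the trifluoromethyl radical is highly reactive and adds readily to simple alkenes. The forecaster argued that the carbonyl group makes the polar match somewhat unfavourable, and that this should raise the barrier slightly. Delocalisation of the radical into the carbonyl group should lower the barrier. Attractive contacts between the partners would be partly given up, and that should add a little. The forecaster expected a strongly exothermic step and therefore an early transition state, with the forming bond much longer than a finished carbon-carbon bond.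

So what does the transition state look like? The computation returns a C3-C9 separation of 2.49 Å at the saddle point. The guess of 2.35 Å for C3-C9 is 0.14 Å shorter than the calculated value. For the alkene bond we have C3-C5 measuring 1.32 Å at the start of the path and a C3-C5 distance of 1.33 Å at the saddle point. Next come a C3-C5 distance of 1.48 Å at the path's product end and a C3-C9 distance of 1.51 Å in the path's last minimum.

Now, how high is the barrier? We adopt one convention: energies are gas-phase electronic energy, counted from the complex of both partners. Both geometries and energies were computed with a neural network potential, OrbMol v2. For this step we write down a barrier of 1.9 kcal/mol. The blind guess of 4.0 kcal/mol for the barrier lies 2.1 kcal/mol over the calculated value. And where does the step finish? The board gets a reaction energy of -43.9 kcal/mol, from one end of the path to the other. Only one starting arrangement and conformer of the partners was followed. The potential mimics ωB97M-V with def2-TZVPD.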